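`[CuH:1]<-1(<-[C]2N(C)C(=C(C)N2C)C)<-[CH:2](CC(/C=C2\[C@@H](CCC2=O)C(=C)C)(C)C)=[CH2:4]1`

Before and after, we find the same ring ketone with its isopropenyl group and its exocyclic alkene, the same carbon bearing two methyl groups, and Cu1 still holding its ligand through a carbene carbon. Here is the step on the board: `[CuH:1]<-1(<-[C]2N(C)C(=C(C)N2C)C)<-[CH:2](CC(/C=C2\[C@@H](CCC2=O)C(=C)C)(C)C)=[CH2:4]1>>[Cu:1]([CH2:4][CH2:2]CC(C)(/C=C1\[C@H](C(=C)C)CCC1=O)C)<-[C]1N(C(C)=C(C)N1C)C`. Arrows mark ligand atoms that lend electrons to the metal, and neighbouring carbons with arrows are held side-on as one unit. The ligands on Cu1 at the start include a tetramethyl imidazolylidene carbene, and Cu1 also carries H1 and holds the terminal alkene C2-C4 side-on. C2 bears a methylene group that leads to the dimethyl carbon. The change drawn is an insertion of an alkene into a copper-hydrogen bond that leaves copper on the end carbon. In the drawing C2-H1 forms, and Cu1-H1 and Cu1-C2 break. In the end drawing, Cu1 holds C4 and the carbene carbon, and C2 is a saturated carbon bearing the former H1.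

Which way does the hydride add across the alkene? The direction of addition was set by the drawing and not chosen by the calculation, and the direction with Cu1 on C2 is not covered here. Can the hydride go to the ketone before it reaches the alkene? Whether the hydride would take another group of the molecule first was not examined. Which spin state do we take? The complex was treated as a singlet throughout. OrbMol v2 (a neural network potential) provided the energies and structures; the potential was trained to reproduce ωB97M-V/def2-TZVPD, and a small network, taught at that level on copper hydride insertions that leave copper on the inner carbon and on like steps at other metals, but on none that leave copper on the end carbon, corrected both geometries and energies.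

Now we follow the atoms. What happens to the copper bonds on the way up? Cu1-H1 goes from 1.56 Å in the first minimum to 1.61 Å at the saddle point, and Cu1-C2 moves from 2.03 Å in the first minimum to 2.04 Å at the saddle point. What happens to the alkene? C2-C4 is 1.39 Å in the first minimum and 1.45 Å at the saddle. How far along is the new bond at the top? C2-H1 measures 1.61 Å at the transition state. No bond lengths are given for the end, as too few were checked.

What does the step cost? Barriers count from the starting minimum, as gas-phase electronic energy. We read a 12.5 kcal/mol barrier. The barrier is that of a single initial conformer. Counted from the start, the final form is 21.4 kcal/mol lower, and the second minimum sits behind a return barrier of 33.9 kcal/mol. Zero-point energy is missing from the electronic energies, and a hydrogen moves in this step.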